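Question: how far is the barrier of the step `N[CH:6]=[O:5].N#C[C:7]1([CH3:9])C[CH2:4]1>>N#C[C:7](C[CH2:4][CH:6](N)[OH:5])=[CH2:9]` corrected between two kinds of energy, and what margin does that leave for a further step of its class?

In the first molecule, the amino group sits on C6, which also bears one hydrogen and a double bond to O5. The second molecule is a three-membered carbon ring. Its carbon C7 bears the cyano group and the methyl carbon C9, which holds H9. Next to C7 in the ring stands the methylene carbon C4, which is also bonded to the third ring carbon.

The steps of one class all share one pattern of changing bonds between the same elements; in this step a carbon-carbon bond forms, a hydrogen-oxygen bond forms, a carbon-carbon bond breaks, a carbon-hydrogen bond breaks, a carbon-carbon single bond becomes a double bond and a carbon-oxygen double bond becomes a single bond; the members are steps that start from two molecules, taken from a public data set and computed anew.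

Membership goes by the changing bonds and by which of them share an atom, not by what else the molecules bear; the largest member has 10 non-hydrogen atoms.

The two molecules react in one step, in which two bonds form and two break. C4-C7 breaks, and the three-membered ring is lost. C6-C4 forms, joining the ring methylene carbon C4 to the carbonyl carbon C6. C9-H9 breaks and O5-H9 forms, so H9 passes from the methyl carbon to the oxygen. C7-C9 rises to a double bond and C6-O5 drops to a single bond. At the saddle point, C4, C6, O5, H9, C9 and C7 form a ring of six atoms. The product is an open chain: C7 now bears the cyano group, the terminal methylene carbon C9 and its former ring neighbour, while C6 bears the amino group, a hydroxyl group at O5, one hydrogen and C4.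

In this class two molecules meet at the saddle point; its barriers here are measured from the separated molecules, at B3LYP-D3(BJ)/def2-SVP, on that level's own geometries and harmonic frequencies, each gas ideal at 1 atm, 298.15 K. Zero-point energy, thermal enthalpy and entropy all change on the way up; the first two changes, and minus the temperature times the third, make the electronic barrier a free energy of activation. The electronic barrier of this step, 61.7 kcal/mol, becomes 71.7 kcal/mol in free energy: the correction amounts to +10.0 kcal/mol. The entropy term alone comes to +12.9 kcal/mol: at the saddle point two molecules move as one unit, and free motion has turned into vibration. 48 of this class's steps give a median correction of +10.3 kcal/mol; their middle four fifths span +8.5 kcal/mol to +12.5 kcal/mol; the step told here lies inside that range. The rule to carry over: electronic barrier plus 10.3 kcal/mol gives the barrier in free energy, within 2.2 kcal/mol for at least four in five counted steps. The rule's answer for this step is 72.0 kcal/mol, the calculated barrier 71.7 kcal/mol; they part by 0.3 kcal/mol: inside the margin. This step's electronic barrier is better taken from ωB97M-V/def2-TZVP, which on the same geometries gives 72.4 kcal/mol.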